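Question: for the addition of `N#C[C:3]#[N+:1][O-:9]` to `[CH2:2]=[C:7](Br)C(=O)OC`, which gives `COC(=O)[C@@]1(Br)CON=C1C#N`, how high is the barrier, how long are the two forming bonds at the saddle point, and where on the path does that saddle point lie?

On seeing the structures, the forecaster thought of a cycloaddition in which a three-atom unit adds across a double bond. It reasoned that the cyano group would pull electron density out of the three-atom unit. It reasoned also that the ester group and the bromine should push the empty orbital of the alkene down in energy. The forecaster argued that such a pair should react readily all the same, in the mistaken belief that a linear and strongly polarized three-atom unit would have little to pay for bending, when that bending is usually the main distortion cost in such additions. The forecaster assumed that the s-cis arrangement would keep the ester group conjugated with the developing center at C7, which should help slightly. It thought that the bromine and the ester group around the new quaternary carbon would keep the barrier from being tiny. From all this a moderate barrier was expected.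

For the bond lengths the forecaster pictured two effects pulling against each other. The carbon end of the three-atom unit was thought to be the better bond-former, and the methylene carbon was thought to be the more accepting end of the alkene. The forecaster reasoned that the approach to the substituted carbon would be slowed by its substituents, while the oxygen should reach the bare methylene carbon freely. It concluded that the carbon-carbon contact should be the somewhat shorter of the two. Since ring closure was expected to release energy and the barrier was expected to be mild, the forecaster inferred that the saddle point would come early.

Now to what the structures and the calculation say. Here partner A is `N#C[C:3]#[N+:1][O-:9]`, which bears N1, C3 and O9, and partner B is `[CH2:2]=[C:7](Br)C(=O)OC`, which bears C2 and C7. As drawn, C3-C7 forms and O9-C2 forms, so a five-membered ring is closed in the product, and C7 becomes a quaternary carbon that carries the bromine and the ester group. At the saddle point the reacting atoms form a ring of five atoms, and the ester carbonyl group is s-cis to the reacting double bond.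

Geometry comes first. The optimised saddle point has a C3-C7 distance of 2.24 Å at the transition state. The forecast of 2.20 Å for C3-C7 was 0.04 Å too short, which counts as a hit. The other contact is that of the oxygen with the methylene carbon, and there the structure shows an O9-C2 distance of 2.18 Å. On this length, the forecast of 2.35 Å for O9-C2 was 0.17 Å too long. The guess that the carbon-carbon contact would be the shorter one does not hold. For scale, the finished ring has a C3-C7 distance of 1.51 Å at the product end of the path and an O9-C2 distance of 1.44 Å. The motion across the saddle point belongs to a single imaginary frequency of 449i cm-1, and of the stretching of the two forming bonds in the imaginary mode, C3-C7 makes up 63%.

The next question is what it costs to bring the two molecules into these shapes. A word on conventions is needed here: barriers are counted from the complex of the two partners; unless something else is named they are given in electronic energy, in the gas phase, at ωB97M-V/def2-TZVP//B3LYP-D3(BJ)/def2-SVP. Bending the three-atom unit takes 21.8 kcal/mol of electronic energy to distort partner A into its transition-state shape at B3LYP-D3(BJ)/def2-SVP in the gas phase. The alkene needs 5.3 kcal/mol of electronic energy to distort partner B into its transition-state shape at B3LYP-D3(BJ)/def2-SVP in the gas phase. Against these costs stands an electronic interaction energy of -16.8 kcal/mol between the two distorted partners at the transition state at B3LYP-D3(BJ)/def2-SVP in the gas phase. Counted from free molecules, the result is a barrier in electronic energy above the separated molecules at B3LYP-D3(BJ)/def2-SVP in the gas phase that comes to 10.2 kcal/mol. The quantity asked for is a barrier in electronic energy above the complex of the two partners at ωB97M-V/def2-TZVP//B3LYP-D3(BJ)/def2-SVP in the gas phase that comes to 18.5 kcal/mol. The blind forecast of 12.0 kcal/mol for the barrier in electronic energy above the complex of the two partners at ωB97M-V/def2-TZVP//B3LYP-D3(BJ)/def2-SVP in the gas phase was 6.5 kcal/mol too low. Beyond the saddle point the ring closes with a -43.2 kcal/mol reaction energy in electronic energy between the minima at the two ends of the path at ωB97M-V/def2-TZVP//B3LYP-D3(BJ)/def2-SVP in the gas phase.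

What remains is the place of the saddle point on the path, which is read from the bonding. For this, the bond orders are of Wiberg's kind, in the IAO basis and the charges are IAO charges, at B3LYP-D3(BJ)/def2-SVP. In the calculation the bond order of C3-C7 at the transition state, 0.28, and that of O9-C2, 0.28, are about the same. Among the bonds already present, the analysis shows C3-N1 with a bond order of 1.99 at the transition state, C7-C2 with a bond order of 1.56 and N1-O9 with a bond order of 1.45. Expressed as progress, on average the two forming bonds stand at 29% of their change in bond order. As to position, the blind forecast that the transition state would be early holds: the saddle point is early.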